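`CC(=O)/[CH:5]=[N+:8](/C)[O-:4].O=C/[CH:9]=[CH:3]/C(F)(F)F`

The nitrone carbon C5 carries an acetyl group, and its neighbour N8 carries a methyl group and the oxygen O4. On the alkene, C9 carries a formyl group and C3 a trifluoromethyl group. The reaction as drawn is `CC(=O)/[CH:5]=[N+:8](/C)[O-:4].O=C/[CH:9]=[CH:3]/C(F)(F)F>>CC(=O)[C@@H:5]1[N:8](C)[O:4][C@@H:3](C(F)(F)F)[C@@H:9]1C=O`. As drawn, from left to right, this step is a 1,3-dipolar cycloaddition of a nitrone to an alkene. C5-C9 forms and O4-C3 forms, while C5-N8 and C9-C3 each drop to a single bond. The transition state is exo with respect to the formyl group, and its reacting atoms form a ring of five.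

The forecaster reasoned that the formyl and trifluoromethyl groups would leave the alkene electron-poor. It reasoned that the acetyl group on C5 would lower the donor character of the nitrone. The forecaster concluded that two electron-poor partners would meet a barrier above that of a nitrone with an alkyl or aryl group. The forecaster thought that trading two pi bonds for two sigma bonds should release energy. It reasoned that lost conjugation of the acetyl and formyl groups would trim that gain.

How high is the climb? The setting, unless another is named: electronic energy, ωB97M-V/def2-TZVP//B3LYP-D3(BJ)/def2-SVP, the gas phase, with a barrier measured from the separated molecules. For the climb to the saddle point, the calculation gives a barrier that comes to 8.3 kcal/mol above the separated molecules, in electronic energy at ωB97M-V/def2-TZVP//B3LYP-D3(BJ)/def2-SVP in the gas phase. The blind forecast of 16.0 kcal/mol for the barrier in electronic energy above the separated molecules at ωB97M-V/def2-TZVP//B3LYP-D3(BJ)/def2-SVP in the gas phase was 7.7 kcal/mol too high.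

Zero-point energy comes first among the corrections, with a barrier that comes to 9.5 kcal/mol above the separated molecules, in electronic energy with zero-point energy at ωB97M-V/def2-TZVP//B3LYP-D3(BJ)/def2-SVP in the gas phase. Enthalpy is next, as a barrier that comes to 8.9 kcal/mol above the separated molecules, in enthalpy at ωB97M-V/def2-TZVP//B3LYP-D3(BJ)/def2-SVP in the gas phase. Free energy then appears as a barrier that comes to 23.6 kcal/mol above the separated molecules, in free energy (harmonic, 1 atm) at ωB97M-V/def2-TZVP//B3LYP-D3(BJ)/def2-SVP in the gas phase. The treatment of low modes after Grimme places the entropy of each vibration between that of a harmonic oscillator and that of a free rotor, closer to the rotor the softer the vibration, and keeps zero-point energy and enthalpy harmonic. With that treatment the saddle point stands at a barrier that comes to 24.1 kcal/mol above the separated molecules, in free energy (low modes after Grimme, 1 atm) at ωB97M-V/def2-TZVP//B3LYP-D3(BJ)/def2-SVP in the gas phase. A change of standard state brings a barrier that comes to 21.7 kcal/mol above the separated molecules, in free energy (harmonic, 1 M) at ωB97M-V/def2-TZVP//B3LYP-D3(BJ)/def2-SVP in the gas phase. The same change with the Grimme treatment brings a barrier that comes to 22.2 kcal/mol above the separated molecules, in free energy (low modes after Grimme, 1 M) at ωB97M-V/def2-TZVP//B3LYP-D3(BJ)/def2-SVP in the gas phase.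

The same geometries can also be taken to other levels: the barrier in electronic energy above the separated molecules in the gas phase, always with the saddle point and the minima on both sides as optimised at B3LYP-D3(BJ)/def2-SVP, comes to 2.8 kcal/mol at B3LYP-D3(BJ)/def2-SVP, 10.5 kcal/mol at B3LYP-D3(BJ)/def2-TZVP, 4.7 kcal/mol at ωB97X-D/def2-SVP and 8.3 kcal/mol at ωB97M-V/def2-TZVP. Going from B3LYP-D3(BJ)/def2-SVP to B3LYP-D3(BJ)/def2-TZVP//B3LYP-D3(BJ)/def2-SVP, in electronic energy in the gas phase, raises the barrier, counted from the separated molecules, by 7.7 kcal/mol. In the same comparison, going from B3LYP-D3(BJ)/def2-SVP to ωB97X-D/def2-SVP//B3LYP-D3(BJ)/def2-SVP, in electronic energy in the gas phase, raises the barrier, counted from the separated molecules, by 1.9 kcal/mol.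

The step ends with a -25.6 kcal/mol reaction energy between the minima at the two ends of the path, in electronic energy at ωB97M-V/def2-TZVP//B3LYP-D3(BJ)/def2-SVP in the gas phase. The same path carries a -18.1 kcal/mol reaction energy between the minima at the two ends of the path, in electronic energy at B3LYP-D3(BJ)/def2-SVP in the gas phase. The separated sides show a -32.1 kcal/mol reaction energy between the separate, relaxed molecules of the two sides, in electronic energy at ωB97M-V/def2-TZVP//B3LYP-D3(BJ)/def2-SVP in the gas phase. The blind forecast of -26.0 kcal/mol for the reaction energy in electronic energy between the separate, relaxed molecules of the two sides at ωB97M-V/def2-TZVP//B3LYP-D3(BJ)/def2-SVP in the gas phase was 6.1 kcal/mol too high.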